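For the step `o1cc(cc1)CC[C@@H]1[C@@:4]([CH2:5]O)(CC[C@H]2[C@@]1(C)CCC[C@]2(C)C(=O)NCCOC)[O:1][C:2](C)=[O:3]>>C1[C@H]2[C@@](CCC[C@@]2(C(NCCOC)=O)C)([C@H](CCc2cocc2)/[C:4](C1)=[CH:5]\O)C.[C:2](=[O:1])([OH:3])C`, how high is the barrier, and how long are C4-O1 and C5-H5 at the transition state?

Seeing the structures, the forecaster pictured the acetate leaving C4 with O3 reaching around to take H5 from C5. The drawing shows a loss of acetic acid from an acetate. In the reactant C4 bears O1 of the acetate and also C5, and C5 bears a hydroxyl group and H5. In the products C4 and C5 share a double bond, and O3 holds the former H5 in acetic acid. C4-O1 and C5-H5 break, and O3-H5 forms. Within the acetate, O1-C2 rises to a double bond and C2-O3 becomes a single bond.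

The forecaster reasoned that C4-O1 would stretch well ahead of the proton transfer. It reasoned that C4 would then take on substantial cationic character and that the acetate would take on anionic character. A tertiary C4 with two ring carbons was thought to stabilise that charge. The forecaster concluded that C4-O1 should be very long at the transition state and that it should be longer than in a primary ester.

The hydroxyl group on C5 was thought to act in two directions. Its inductive pull on the cationic centre should slightly disfavour the loss of the acetate. The forecaster reasoned that H5 should be somewhat more acidic and that oxygen donation should help the forming double bond. It expected these effects to leave a small net increase over the barrier of a simple tertiary acetate. The forecaster assumed that the transition state would be early for proton transfer and that C5-H5 should therefore be only moderately stretched.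

The calculation answers each of these questions in turn. Geometries and energies come from OrbMol v2, a neural network potential. The potential imitates ωB97M-V/def2-TZVPD. Each electronic energy holds a correction from a small network trained on similar steps at the potential's target DFT level. Gas-phase electronic energy is meant, counted from the minimum at the start of the path.

The height of the step comes out as an activation barrier of 44.1 kcal/mol. The blind forecast of 43.0 kcal/mol for the barrier lay 1.1 kcal/mol too low. The energy balance of the whole step is an energy of reaction of 5.3 kcal/mol, from the first minimum to the last, the products staying together as one complex. The barrier belongs to a single starting conformer.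

Next comes the bond to the acetate, where the computation shows C4-O1 at 1.48 Å at the path's reactant end and C4-O1 at 2.36 Å in the transition structure. The guess of 2.30 Å for C4-O1 turned out 0.06 Å too short. On the acid side the structures carry O3-H5 at 1.52 Å at the transition state and O3-H5 at 0.98 Å at the end of the path.

For the state of the bonds at the saddle point, bond orders are Wiberg's, computed with GFN2-xTB. The two bonds that break and the one that forms carry a bond order of 0.14 for C4-O1 in the transition structure, a bond order of 0.63 for C5-H5 and a bond order of 0.21 for O3-H5. Inside the acetate, the same structure has a bond order of 1.41 for C2-O3 and a bond order of 1.51 for O1-C2. Between C4 and C5 stands a bond order of 1.26 for C4-C5.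

The remaining question concerns the hydrogen on C5, where the structures carry C5-H5 at 1.10 Å at the start of the path and C5-H5 at 1.19 Å at the transition state. The forecast of 1.27 Å for C5-H5 lay 0.08 Å too long. Zero-point energy is not part of the electronic energies, while a hydrogen moves in this step. The drawing leaves out a hydrogen bond from a hydroxyl hydrogen to O3, present at the start.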